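Start with what sits where. The diene `[CH2:6]=[C:8](C)/[CH:3]=[CH:9]/Cl` carries a methyl group on the inner carbon C8 and a chlorine on the terminal carbon C9; its other end, C6, is a bare methylene. The alkene partner `[CH2:2]=[CH:1]C(=O)NC` has the secondary amide group on C1, and C2 is an unsubstituted methylene end. Two bonds form: C6-C2 closes and C9-C1 closes, so chlorine and amide end up on neighbouring ring carbons of the cyclohexene `CNC(=O)[C@@H]1CCC(C)=C[C@@H]1Cl`. The reacting atoms make a ring of six at the transition state, endo, with the amide carbonyl group s-cis to the C1-C2 double bond.

The forecaster reasoned that methyl and chlorine leave the diene about neutral in its electron supply. It reasoned that an amide should activate the alkene only weakly. The forecaster concluded that the orbital match would be acceptable and that the barrier should land in the middle range for such ring closures. For the reaction energy the forecaster argued that trading two pi bonds for two sigma bonds should release a typical amount of energy.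

Convention for these notes: the level is ωB97M-V/def2-TZVP//B3LYP-D3(BJ)/def2-SVP in the gas phase and the energies are given in electronic energy, unless something else is named; a barrier is counted from the separated molecules. For this saddle point I get a barrier in electronic energy above the separated molecules at ωB97M-V/def2-TZVP//B3LYP-D3(BJ)/def2-SVP in the gas phase that comes to 15.6 kcal/mol. On the barrier height, the blind forecast of 18.0 kcal/mol for the barrier in electronic energy above the separated molecules at ωB97M-V/def2-TZVP//B3LYP-D3(BJ)/def2-SVP in the gas phase lies 2.4 kcal/mol over the calculated value. The other side of the profile is a reaction energy of -48.8 kcal/mol in electronic energy between the separate, relaxed molecules of the two sides at ωB97M-V/def2-TZVP//B3LYP-D3(BJ)/def2-SVP in the gas phase. The blind forecast of -37.0 kcal/mol for the reaction energy in electronic energy between the separate, relaxed molecules of the two sides at ωB97M-V/def2-TZVP//B3LYP-D3(BJ)/def2-SVP in the gas phase lies 11.8 kcal/mol over the calculated value.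

Now the kinds of energy. Next comes a barrier in electronic energy with zero-point energy above the separated molecules at ωB97M-V/def2-TZVP//B3LYP-D3(BJ)/def2-SVP in the gas phase that comes to 17.2 kcal/mol. Thermal terms give a barrier in enthalpy above the separated molecules at ωB97M-V/def2-TZVP//B3LYP-D3(BJ)/def2-SVP in the gas phase that comes to 16.5 kcal/mol. Then there is a barrier in free energy (harmonic, 1 atm) above the separated molecules at ωB97M-V/def2-TZVP//B3LYP-D3(BJ)/def2-SVP in the gas phase that comes to 30.8 kcal/mol. Reminder on the low modes after Grimme: every vibration's entropy is placed between the harmonic oscillator's and a free rotor's, closer to the rotor the softer the vibration, while zero-point energy and enthalpy stay harmonic. That treatment yields a barrier in free energy (low modes after Grimme, 1 atm) above the separated molecules at ωB97M-V/def2-TZVP//B3LYP-D3(BJ)/def2-SVP in the gas phase that comes to 31.4 kcal/mol. Changing the standard state as well leaves a barrier in free energy (low modes after Grimme, 1 M) above the separated molecules at ωB97M-V/def2-TZVP//B3LYP-D3(BJ)/def2-SVP in the gas phase that comes to 29.5 kcal/mol.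

Other levels on the same geometries: with the saddle point and the minima on both sides kept as optimised at B3LYP-D3(BJ)/def2-SVP, the barrier in electronic energy above the separated molecules in the gas phase comes to 7.3 kcal/mol at B3LYP-D3(BJ)/def2-SVP, 20.1 kcal/mol at B3LYP/6-31G(d), 8.2 kcal/mol at B3LYP-D3(BJ)/6-31G(d), 14.9 kcal/mol at M06-2X/def2-TZVP and 15.6 kcal/mol at ωB97M-V/def2-TZVP. As shifts, set against B3LYP-D3(BJ)/def2-SVP, B3LYP/6-31G(d)//B3LYP-D3(BJ)/def2-SVP raises the barrier, counted from the separated molecules, by 12.8 kcal/mol, both in electronic energy in the gas phase. Likewise, set against B3LYP-D3(BJ)/def2-SVP, M06-2X/def2-TZVP//B3LYP-D3(BJ)/def2-SVP raises the barrier, counted from the separated molecules, by 7.6 kcal/mol, both in electronic energy in the gas phase.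

Solvent models come at the end. For acetonitrile, going from the gas phase to the SMD (solvation model based on density) continuum model of acetonitrile at B3LYP-D3(BJ)/def2-SVP, in electronic energy, raises the barrier, counted from the separated molecules, by 2.1 kcal/mol. For toluene, going from the gas phase to the SMD (solvation model based on density) continuum model of toluene at B3LYP-D3(BJ)/def2-SVP, in electronic energy, raises the barrier, counted from the separated molecules, by 1.4 kcal/mol.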